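`O=[S:8]1(=O)[CH2:7][CH:1]=[CH:10][C:2](c2cccnc2)=[CH:9][CH2:3]1`

C7-S8 and C3-S8 are the bonds to look at in `O=[S:8]1(=O)[CH2:7][CH:1]=[CH:10][C:2](c2cccnc2)=[CH:9][CH2:3]1>>O=[S:8]=O.c1cncc(/[C:2](=[CH:10]/[CH:1]=[CH2:7])[CH:9]=[CH2:3])c1`: both of them break, and no bond forms between atoms that start apart. As drawn, from left to right, this step is a cheletropic loss of sulfur dioxide from a 2,7-dihydrothiepine 1,1-dioxide to a hexa-1,3,5-triene whose middle double bond is cis along the chain.

What do you have on the left? A seven-membered ring, closed by S8, which carries two doubly bonded oxygen atoms. Walk from S8 through C7, C1, C10, C2, C9 and C3 and you are back at S8. C7 and C3 are the two methylene carbons on either side of the sulfur, each bearing two hydrogens. C1-C10 and C2-C9 are the double bonds of the ring, and C10-C2 is the single bond between them. C1, C10 and C9 carry one hydrogen each. And what sits on C2? A pyridine ring, joined through a carbon that stands one atom away from the ring nitrogen.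

What do you have on the right? S8 and its two oxygen atoms are now a free sulfur dioxide molecule, and the carbon skeleton is an open chain. C7-C1 rises to a double bond, C10-C2 rises to a double bond and C9-C3 rises to a double bond. C1-C10 drops to a single bond and C2-C9 drops to a single bond. C7 and C3 are now the methylene ends of the chain, and C2 bears the pyridine ring on the middle double bond.

Geometries from B3LYP-D3(BJ)/def2-SVP; on them electronic energies in the gas phase, barriers from the reactant at its lowest located minimum. The barrier of this step: 20.1 kcal/mol at B3LYP-D3(BJ)/def2-SVP; 37.2 kcal/mol at ωB97M-V/def2-TZVP; the move, +17.1 kcal/mol. Among the 109 steps of its class computed alike the median move is +16.9 kcal/mol; between +16.1 kcal/mol and +17.3 kcal/mol lie eight of ten: this step lies inside that span. The barrier at ωB97M-V/def2-TZVP of a next step computed alike is estimated by its barrier at B3LYP-D3(BJ)/def2-SVP with the class's median added, give or take 0.8 kcal/mol: in the class itself that held for eight of ten or more of the steps. This step's own barriers, 20.1 kcal/mol at B3LYP-D3(BJ)/def2-SVP and 37.2 kcal/mol at ωB97M-V/def2-TZVP, differ by 17.1 kcal/mol; the class's median added gives a sum of 37.0 kcal/mol, 0.2 kcal/mol away: within the allowance. The 109 steps counted include this step.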